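Question: for the step `N/[CH:1]=[C:9](\N)[CH:6](O)[CH:7]=O>>N[CH:1]([CH:7]=O)/[C:9](N)=[CH:6]\O`, how does the calculated barrier move when the level of theory is changed while the optimised structures are kept?

Answer. Start with the groups around the reacting atoms in `N/[CH:1]=[C:9](\N)[CH:6](O)[CH:7]=O`. C1 is an alkene carbon that carries an amino group and one hydrogen. It is joined by a double bond to C9, which carries the second amino group. C9 is bonded to C6, a saturated carbon bearing a hydroxyl group. C6 in turn holds C7, the carbon of the aldehyde group. In the product `N[CH:1]([CH:7]=O)/[C:9](N)=[CH:6]\O` the aldehyde group stands on C1, and the double bond lies between C9 and C6.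

The bookkeeping is then short. The bond C7-C1 forms. The bond C6-C7 breaks. The bond C6-C9 rises to a double bond. The bond C9-C1 drops to a single bond. The aldehyde group thus moves from one end of a chain of three carbons to the other while the double bond shifts the opposite way. At the saddle point the reacting atoms C1, C9, C6 and C7 form a ring of four atoms.

The saddle point and the minima on both sides of it were optimised at B3LYP-D3(BJ)/def2-SVP, and every other level enters as a single point on those structures. What is open? How high is the barrier at the level of the geometry, what do the two other levels give, and which way and by how much does each of them move the number?

On the convention for the energies: what follows is electronic energy at B3LYP-D3(BJ)/def2-SVP in the gas phase wherever nothing else is named, with each barrier counted from the minimum at the reactant end of the path.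

For the barriers, the calculation gives the following result: with the saddle point and the minima on both sides kept as optimised at B3LYP-D3(BJ)/def2-SVP, the barrier in electronic energy above the minimum at the reactant end of the path in the gas phase comes to 40.3 kcal/mol at B3LYP-D3(BJ)/def2-SVP, 42.0 kcal/mol at M06-2X/def2-TZVP and 41.7 kcal/mol at ωB97M-V/def2-TZVP.

The reaction energies come next, in the same order of levels. At the geometry's own level the calculation gives a reaction energy in electronic energy between the minima at the two ends of the path at B3LYP-D3(BJ)/def2-SVP in the gas phase that comes to 2.5 kcal/mol. The second calculation gives a reaction energy in electronic energy between the minima at the two ends of the path at M06-2X/def2-TZVP//B3LYP-D3(BJ)/def2-SVP in the gas phase that comes to 4.2 kcal/mol. The third gives a reaction energy in electronic energy between the minima at the two ends of the path at ωB97M-V/def2-TZVP//B3LYP-D3(BJ)/def2-SVP in the gas phase that comes to 4.2 kcal/mol.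

Now the shifts of the barrier. According to the calculation, set against B3LYP-D3(BJ)/def2-SVP, M06-2X/def2-TZVP//B3LYP-D3(BJ)/def2-SVP raises the barrier, counted from the minimum at the reactant end of the path, by 1.7 kcal/mol, both in electronic energy in the gas phase. Likewise, set against B3LYP-D3(BJ)/def2-SVP, ωB97M-V/def2-TZVP//B3LYP-D3(BJ)/def2-SVP raises the barrier, counted from the minimum at the reactant end of the path, by 1.4 kcal/mol, both in electronic energy in the gas phase.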